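`COC(OC)[C:7]1=[CH:3][CH:8]=[CH:9][C@@H:5]1[B:4](C)C`

Note to self on the boron walk around this ring. Boron, B4, sits on C5, the one ring carbon drawn with no double bond, and it carries two methyl groups. C5 also bears a hydrogen and has two ring neighbours: C7, which bears the dimethoxymethyl group, and C9, which bears a hydrogen. The ring has five carbons, in the order C5, C7, C3, C8, C9, and the drawn double bonds are C3-C7 and C9-C8.

The reaction as drawn: `COC(OC)[C:7]1=[CH:3][CH:8]=[CH:9][C@@H:5]1[B:4](C)C>>COC(OC)[C:7]1=[CH:5][C@@H:9]([B:4](C)C)[CH:8]=[CH:3]1`

B4-C5 breaks and B4-C9 forms. C5-C7 rises to a double bond, and so does C8-C3. C3-C7 drops to a single bond, and so does C9-C8. The dimethoxymethyl group stays on C7 from one side of the arrow to the other. The step drawn here, read from left to right, is a [1,5]-sigmatropic shift of a boryl group around a cyclopentadiene ring.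

The saddle point and the minima on both sides were optimised at B3LYP-D3(BJ)/def2-SVP in gas phase, and every other level here is a single point on those geometries. How high is the barrier for this step? How far does that number differ from level to level? And what of the reaction energy?

Barriers are counted from the reactant at its lowest located minimum; unless something else is named they are given in electronic energy, in the gas phase, at B3LYP-D3(BJ)/def2-SVP.

Shifts come ahead of the barriers, taken by name, one functional after another and one basis set after another. Starting from the name of the geometry's own level, going from B3LYP-D3(BJ)/def2-SVP to B3LYP/def2-SVP//B3LYP-D3(BJ)/def2-SVP, in electronic energy in the gas phase, lowers the barrier, counted from the reactant at its lowest located minimum, by 1.6 kcal/mol. With the next functional in line, going from B3LYP-D3(BJ)/def2-SVP to M06-2X/6-31G(d)//B3LYP-D3(BJ)/def2-SVP, in electronic energy in the gas phase, lowers the barrier, counted from the reactant at its lowest located minimum, by 2.5 kcal/mol. Same functional, next basis set: going from B3LYP-D3(BJ)/def2-SVP to M06-2X/6-311+G(d,p)//B3LYP-D3(BJ)/def2-SVP, in electronic energy in the gas phase, lowers the barrier, counted from the reactant at its lowest located minimum, by 2.0 kcal/mol. For the remaining functional, going from B3LYP-D3(BJ)/def2-SVP to ωB97M-V/def2-TZVP//B3LYP-D3(BJ)/def2-SVP, in electronic energy in the gas phase, lowers the barrier, counted from the reactant at its lowest located minimum, by 1.2 kcal/mol.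

Now the barriers themselves, in that same order, with the geometry's own level at the head. Taking boron from C5 to C9 costs a 6.3 kcal/mol barrier in electronic energy above the reactant at its lowest located minimum at B3LYP-D3(BJ)/def2-SVP in the gas phase. The next entry is a 4.7 kcal/mol barrier in electronic energy above the reactant at its lowest located minimum at B3LYP/def2-SVP//B3LYP-D3(BJ)/def2-SVP in the gas phase. Then comes a 3.8 kcal/mol barrier in electronic energy above the reactant at its lowest located minimum at M06-2X/6-31G(d)//B3LYP-D3(BJ)/def2-SVP in the gas phase, and after it a 4.3 kcal/mol barrier in electronic energy above the reactant at its lowest located minimum at M06-2X/6-311+G(d,p)//B3LYP-D3(BJ)/def2-SVP in the gas phase. The series closes with a 5.1 kcal/mol barrier in electronic energy above the reactant at its lowest located minimum at ωB97M-V/def2-TZVP//B3LYP-D3(BJ)/def2-SVP in the gas phase.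

Now the two ends of the path, `COC(OC)C1=CC=C[C@@H]1B(C)C` against `COC(OC)C1=C[C@@H](B(C)C)C=C1`, again in the same order. The step comes with a reaction energy of 3.5 kcal/mol in electronic energy between the separate, relaxed molecules of the two sides at B3LYP-D3(BJ)/def2-SVP in the gas phase. The next entry is a reaction energy of 1.4 kcal/mol in electronic energy between the separate, relaxed molecules of the two sides at B3LYP/def2-SVP//B3LYP-D3(BJ)/def2-SVP in the gas phase. Then come a reaction energy of 2.7 kcal/mol in electronic energy between the separate, relaxed molecules of the two sides at M06-2X/6-31G(d)//B3LYP-D3(BJ)/def2-SVP in the gas phase and a reaction energy of 2.6 kcal/mol in electronic energy between the separate, relaxed molecules of the two sides at M06-2X/6-311+G(d,p)//B3LYP-D3(BJ)/def2-SVP in the gas phase. The series closes with a reaction energy of 2.6 kcal/mol in electronic energy between the separate, relaxed molecules of the two sides at ωB97M-V/def2-TZVP//B3LYP-D3(BJ)/def2-SVP in the gas phase.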